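Student: When these two molecules join into a ring, where on the way does the energy peak, and what do the two new bonds look like there?

Tutor: Let us begin at the reactant end, with both molecules still as drawn. One partner is `CC[C:3]#[N+:9][CH2-:7]`. It has a methylene carbon C7 with a formal negative charge, bonded to N9, which carries a formal positive charge and is triply bonded to C3; C3 bears the ethyl group. The other partner is `FC(F)(F)[C:2]#[CH:4]`, an alkyne in which C2 carries the trifluoromethyl group and C4 carries a hydrogen. The product is `CC[C:3]1=[N:9][CH2:7][C:2](C(F)(F)F)=[CH:4]1`, a five-membered ring.

Compare the drawings and you can read off what has to happen. C3-C4 forms and C7-C2 forms; these two bonds close the ring. The triple bond C4-C2 of the alkyne is drawn as a double bond in the product, and so is the triple bond C3-N9. In the ring N9 sits between C3 and C7, and the formal charges are gone.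

That leaves questions which the drawings cannot settle. Where does the transition state lie on the path? How high is it? How long are C3-C4 and C7-C2 there, and what bonding do they carry? Does the path run through one stage or through several?

Two conventions are needed for what comes next. On bonding, bond orders are Wiberg bond orders in the IAO basis. On energies, unless something else is named, an energy here is an electronic energy at B3LYP-D3(BJ)/def2-SVP in the gas phase, and a barrier is counted from the complex of the two partners.

Now we walk along the path from the reactant side, watching the two carbon-carbon contacts. As for the saddle point, the transition state lies at 25% of the stretch of the path in which the bonds change. Look at the two contacts at that place: in the calculation, at 25% of the stretch of the path in which the bonds change the electronic energy at B3LYP-D3(BJ)/def2-SVP in the gas phase is 3.8 kcal/mol above the complex of the two partners, with C3-C4 at 2.51 Å (bond order 0.19), C7-C2 at 2.58 Å (0.15). On the progress of the two, C3-C4 and C7-C2 are about equally far along at the transition state. On its position, judged by how far the bond changes have come, the transition state is early.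

Your question on the height of the peak now has its number. The climb comes out as a 3.8 kcal/mol barrier in electronic energy above the complex of the two partners at B3LYP-D3(BJ)/def2-SVP in the gas phase. A second method, applied to the same geometries, yields a 5.2 kcal/mol barrier in electronic energy above the complex of the two partners at ωB97M-V/def2-TZVP//B3LYP-D3(BJ)/def2-SVP in the gas phase.

What about the shape of the way beyond the saddle point? The computed profile has a plain form: the path has a single stage.

What remains is the product end. There the thing to look at is again the pair of ring-closing contacts, and how they stand beside ordinary single bonds between carbon atoms. Keep an eye on the energy as well, counted from the same zero. Close to the end of the walk, at 97% of the stretch of the path in which the bonds change the electronic energy at B3LYP-D3(BJ)/def2-SVP in the gas phase is 65.6 kcal/mol below the complex of the two partners, with C3-C4 at 1.70 Å (bond order 0.97), C7-C2 at 1.54 Å (0.98).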